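`C[B:4](C)[O:8][CH:9]=[CH2:1].C[C@H](C(F)(F)F)[CH:3]=[O:5]`

Two methyl groups on B4, and a methyl plus a trifluoromethyl group on the carbon next to C3: that is what stands at or beside the reacting atoms in `C[B:4](C)[O:8][CH:9]=[CH2:1].C[C@H](C(F)(F)F)[CH:3]=[O:5]>>C[C@H](C(F)(F)F)[C@@H:3]([CH2:1][CH:9]=[O:8])[O:5][B:4](C)C`. The step drawn here, read from left to right, is an aldol addition of a boron enolate to an aldehyde over a ring of six in which boron passes from the enolate's oxygen to the aldehyde's.

Left side, two molecules. The enolate `[CH2:1]=[CH:9][O:8][B:4](C)C` has B4 on O8, O8 on C9, and a double bond from C9 to the methylene end C1. The aldehyde `C[C@@H]([CH:3]=[O:5])C(F)(F)F` has its carbonyl between C3 and O5, with one hydrogen on C3, and the carbon beside C3 is a stereocentre. Right side, one molecule, `C[B:4](C)[O:5][C@H:3]([CH2:1][CH:9]=[O:8])[C@H](C)C(F)(F)F`, with an aldehyde end at C9 and O8, and with B4 on O5.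

New on the product side: C1-C3 forms, joining the two carbon chains, and B4-O5 forms. Gone: O8-B4 breaks. The double bonds change places as well: C9-O8 rises to a double bond, while C1-C9 drops to a single bond and O5-C3 drops to a single bond. The ring of the step runs C1, C3, O5, B4, O8, C9, and at the saddle point those six atoms stand as a chair. C3 carries no stereo mark on the left and has one on the right, so the product has two adjacent stereocentres.

Each reaction energy is the difference between the separate, relaxed molecules of the two sides: what the product side has, less what the reactant side has; geometries, harmonic frequencies and energies are all computed at B3LYP-D3(BJ)/def2-SVP in the gas phase; throughout this class two molecules become one. For this step the calculation gives a reaction energy of -31.0 kcal/mol in electronic energy and of -27.7 kcal/mol with zero-point energy: its correction is +3.3 kcal/mol. Every vibration keeps some energy even at absolute zero, its zero-point energy, and the correction is the change of that energy; two molecules end as one, so free motion has turned into further vibrations, and the product side holds more zero-point energy. Across all classes, over 30,156 computed steps in which two molecules become one (none larger than 28 non-hydrogen atoms), the corrections have +4.5 kcal/mol as their median, and four in five of them lie from +3.4 kcal/mol to +5.6 kcal/mol; for a similar step of a class not counted here the rule by the count of molecules says: add 4.5 kcal/mol to its electronic reaction energy; margin 1.1 kcal/mol. That count is mostly of cycloadditions, though, and a whole class of any kind can lie outside its margin. Narrowed to this class (70 counted steps) the median correction is +4.2 kcal/mol and four in five fall between +3.3 kcal/mol and +4.8 kcal/mol; the step told here stands at the lower end of that range. The class's own rule puts the reaction energy with zero-point energy of a further step of the class at its electronic reaction energy plus 4.2 kcal/mol, margin 0.9 kcal/mol, that range's farthest reach from its median, which covers at least four in five of the counted steps; both margins are on the correction between the two kinds of energy, neither on the level's own error. Here the rule by the count of molecules yields -26.5 kcal/mol and the calculation -27.7 kcal/mol: a gap of 1.2 kcal/mol, outside that rule's margin of 1.1 kcal/mol. The class's rule on this step: -31.0 kcal/mol plus 4.2 kcal/mol gives -26.8 kcal/mol, which lies 0.9 kcal/mol from the computed -27.7 kcal/mol, inside the class's margin of 0.9 kcal/mol; of the two the class's rule lands nearer.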